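`CC[C:7]#[N+:1][N-:6]C.C[C:2](CC(F)(F)F)=[O:4]`

The two reactions differ in one group: the ethyl group on C7 of `CC[C:7]#[N+:1][N-:6]C` gives way to a trifluoromethyl group on C7 of `C[N-:6][N+:1]#[C:7]C(F)(F)F`. Everything else stays the same, including the ketone partner `CC(=O)CC(F)(F)F`. For the ethyl member the step is drawn as `CC[C:7]#[N+:1][N-:6]C.C[C:2](CC(F)(F)F)=[O:4]>>CC[C:7]1=[N:1][N:6](C)[C@:2](C)(CC(F)(F)F)[O:4]1`. Two bonds form in it, C7-O4 and N6-C2, and the product holds a five-membered ring made of C7, N1, N6, C2 and O4. As drawn, C7-N1 goes from a triple to a double bond, and O4-C2 drops to a single bond. In the open partner, N1 carries the formal positive charge and N6 the formal negative one. The varied group sits directly on C7, an atom that gains a bond.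

What does the exchange of this one group do to the barrier? How far has each new bond come at the transition state, and what charge sits on the reacting atoms?

Unless something else is named, barriers are counted from the separated molecules and given in electronic energy, in the gas phase, at ωB97M-V/def2-TZVP//B3LYP-D3(BJ)/def2-SVP. In the calculation, from the ethyl member to the trifluoromethyl member the barrier in electronic energy above the separated molecules at ωB97M-V/def2-TZVP//B3LYP-D3(BJ)/def2-SVP in the gas phase goes up by 8.8 kcal/mol, from -0.4 kcal/mol to 8.4 kcal/mol.

Each member has its own transition state to inspect. The charges are IAO charges and the bond orders are of Wiberg's kind, in the IAO basis, at B3LYP-D3(BJ)/def2-SVP. The optimised structures show that the transition state is early in both members. The varied group stands on C7. The bond to examine next is the one that closes on that atom: how far has C7-O4 come at each saddle point? The share of its change in bond order that C7-O4 has made at the transition state of the ethyl member, 20%, is smaller than that at the transition state of the trifluoromethyl member, 28%. The other new bond joins N6 of the same partner to the ketone carbon C2. What share of its change has N6-C2 made? The share of its change in bond order that N6-C2 has made at the transition state of the trifluoromethyl member, 26%, is smaller than that at the transition state of the ethyl member, 34%. On the balance of the two bonds, at the transition state of the trifluoromethyl member, C7-O4 and N6-C2 are about equally far along. Beyond the saddle point each path runs on to its ring product, and the reaction energy in electronic energy between the separate, relaxed molecules of the two sides at ωB97M-V/def2-TZVP//B3LYP-D3(BJ)/def2-SVP in the gas phase for the ethyl member, -59.5 kcal/mol, is lower than that for the trifluoromethyl member, -55.7 kcal/mol.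

Back at the transition state, the reacting atoms carry charge. On the carbon that holds the varied group, the charge on C7 at the transition state of the trifluoromethyl member, 0.03 e, is more negative than that at the transition state of the ethyl member, 0.18 e. On the nitrogen of the other new bond, the charge on N6 at the transition state of the trifluoromethyl member, -0.19 e, is more positive than that at the transition state of the ethyl member, -0.26 e. The ketone carbon appears in the two structures as C2 with a charge of 0.34 e at the transition state of the ethyl member and as C2 with a charge of 0.36 e at the transition state of the trifluoromethyl member. The remaining atom is the ketone oxygen, which bonds to C7 in the same step. The charge on O4 at the transition state of the trifluoromethyl member, -0.42 e, is more positive than that at the transition state of the ethyl member, -0.49 e. Does the charge on O4 go along with the barrier in this pair?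

In this pair the lower barrier in electronic energy above the separated molecules at ωB97M-V/def2-TZVP//B3LYP-D3(BJ)/def2-SVP in the gas phase goes with the more negative charge on O4 at the transition state.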